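In `COC(OC)[C:2](=[C:6]=[O:1])[C:4](C)=[O:7].CO[C:5]#[CH:10]>>COC(OC)[c:2]1[c:6](=[O:1])[c:5](OC)[cH:10][o:7][c:4]1C` two bonds have to be made, O7-C10 and C6-C5, and no pair of atoms bonded on the left comes apart on the right. The step drawn here, read from left to right, is a [4+2] cycloaddition of an alpha-oxoketene with an alkyne to a 4H-pyran-4-one. The ketene `COC(OC)[C:2](=[C:6]=[O:1])[C:4](C)=[O:7]` has its middle carbon C6 double-bonded to both C2 and O1. C2 also carries a dimethoxymethyl group and an acetyl group, whose carbonyl is made up of C4 and O7, with a methyl group on C4. The alkyne `[CH:10]#[C:5]OC` has a triple bond between C5 and C10, with a methoxy group on C5 and a hydrogen on C10. The new bond O7-C10 joins the ketone oxygen to the alkyne carbon that bears the hydrogen. The new bond C6-C5 joins the middle carbon of the ketene to the alkyne carbon that bears the methoxy group. C2, C6, C5, C10, O7 and C4 make up the six-membered ring of `CO[c:5]1[cH:10][o:7][c:4](C)[c:2](C(OC)OC)[c:6]1=[O:1]`. C2-C6 drops to a single bond. O7-C4 drops to a single bond as well, and C4-C2 rises to a double bond. C10-C5 goes from a triple bond to a double bond. O7 is now the ring oxygen, and O1 stands outside the ring as the carbonyl oxygen on C6. Neither C2 nor C4 receives a new partner atom. All barriers rest on electronic energies from B3LYP-D3(BJ)/def2-SVP; each barrier stands above the separated molecules; the structures are the gas-phase ones throughout, and a solvent model is laid on them in single-point calculations. From the gas phase to a conductor-like polarizable continuum model of toluene this step's barrier goes from 19.9 kcal/mol to 21.1 kcal/mol; the shift with the change of medium is +1.2 kcal/mol. Taking the 277 counted steps of the class together, a median shift of +1.4 kcal/mol is found, and a span of +0.8 kcal/mol to +1.8 kcal/mol for eight of ten; this step belongs to those counted and lies within that span. With a further step of the class in view, add 1.4 kcal/mol to its barrier in the gas phase to estimate the one in the conductor-like model of toluene; that estimate has a margin of 0.6 kcal/mol, the farthest that the span runs from its median; the margin speaks of the shift alone and leaves open whether the continuum model is right. Worked through for this step, 19.9 kcal/mol plus 1.4 kcal/mol equals 21.3 kcal/mol; in the conductor-like model of toluene the calculation finds 21.1 kcal/mol, a distance of 0.2 kcal/mol, inside the margin; the barrier in the gas phase, left as it is, lies 1.2 kcal/mol from the value computed in the conductor-like model of toluene. On the same geometries the more reliable ωB97M-V/def2-TZVP gives this step a gas-phase barrier of 27.2 kcal/mol.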